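Bonds to make and break, by atom label, read off this drawing: `[CH:8]#[N+:9][CH2-:2].COC[CH:1]=[CH2:7]>>COC[C@H:1]1[CH:8]=[N:9][CH2:2][CH2:7]1`. The step drawn here, read from left to right, is a 1,3-dipolar cycloaddition of a nitrile ylide to an alkene.

Two bonds form: C8-C1 and C2-C7. Each joins a carbon end of the ylide to a carbon of the alkene. C1-C7 drops to a single bond. No bond is lost outright.

The left-hand molecule is the bare nitrile ylide, a chain of three heavy atoms: C8, N9, C2. C8 carries one hydrogen and is drawn triple-bonded to N9. N9 carries the formal plus charge and has no hydrogen. C2 is a methylene end with the formal minus charge, singly bonded to N9. Both carbon ends bear hydrogen and nothing else, so the ylide has no substituent at all.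

The partner is allyl methyl ether. C7 is its terminal methylene, with two hydrogens. C1 is the inner alkene carbon, with one hydrogen and a methoxymethyl group: a methylene joined to the ether oxygen, which carries the methyl. That oxygen stands one carbon away from C1 and keeps all its bonds.

The labels fix the pairing as drawn. C8, the end with one hydrogen, bonds to C1, the alkene carbon with the substituent. C2, the methylene end, bonds to C7, the alkene carbon with two hydrogens.

The product is a neutral five-membered ring of C1, C8, N9, C2 and C7, and both new bonds lie in it. The link between C8 and N9 is drawn double there, the formal charges are gone, and C2 and C7 are now neighbouring ring methylenes. C1 is a stereocentre carrying hydrogen, the methoxymethyl group, C8 and C7, drawn as one enantiomer.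

In this class two molecules meet at the saddle point; level, geometries and harmonic frequencies: B3LYP-D3(BJ)/def2-SVP; ideal gases, 298.15 K, 1 atm each; barriers count from the separated molecules. Added here are the changes in zero-point energy and thermal enthalpy and the entropy term, which is minus the temperature times the change in entropy. This reaction's barrier: 4.3 kcal/mol in electronic energy, 17.7 kcal/mol in free energy; the correction is +13.4 kcal/mol. By itself the entropy term is +12.4 kcal/mol: two molecules that moved freely are one unit at the saddle point, and that motion is now vibration. Over 104 counted reactions of the class: a median of +13.2 kcal/mol, +12.6 kcal/mol to +13.8 kcal/mol for four in five; here it lies inside that range. Adding 13.2 kcal/mol to the electronic barrier of each of these reactions gave the one in free energy to within 0.6 kcal/mol in at least four cases in five: the margin to keep. Here: 4.3 kcal/mol plus 13.2 kcal/mol makes 17.5 kcal/mol, against 17.7 kcal/mol computed: 0.2 kcal/mol apart, inside the margin.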